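`C[Si](C)(C)[C:8]1=[CH:5][CH2:2][O:7][S@@:9](=O)[CH2:6]1`

Two bonds have to be broken here, C6-S9 and C2-O7, no new bond links two atoms that were apart, and you read this off the reaction as drawn: `C[Si](C)(C)[C:8]1=[CH:5][CH2:2][O:7][S@@:9](=O)[CH2:6]1>>C[Si](C)(C)[C:8]([CH:5]=[CH2:2])=[CH2:6].O=[S:9]=[O:7]`. As drawn, from left to right, this step is a retro-hetero-Diels-Alder loss of sulfur dioxide from a sultine to a diene.

What do you have on the left? One molecule, the sultine, with a ring of six atoms that runs C8, C5, C2, O7, S9, C6 and back to C8. Inside that ring, C8 and C5 share the one carbon-carbon double bond. C8 carries the trimethylsilyl group, C5 carries one hydrogen, and C2 and C6 each carry two hydrogens. O7 links C2 to S9. And S9? It is a stereocentre, bonded to O7, to C6 and, by a double bond, to an oxygen outside the ring. That outside oxygen has no label, and it stays on S9 throughout.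

Which bonds go? Two single bonds of the ring break: C6-S9 and C2-O7. What takes their place? C6-C8 rises to a double bond, C5-C2 rises to a double bond, and C8-C5 drops to a single bond. On the sulfur side, O7-S9 rises to a double bond.

Where do the reacting atoms stand at the saddle point? They form a ring of six atoms there, and the shape is endo.

What is new on the right? Two molecules stand there: an open diene with methylene ends at C6 and C2 and the trimethylsilyl group on C8, and sulfur dioxide, in which S9 bears two oxygens and no carbon.

Counted from the reactant at its lowest located minimum: electronic energies, gas phase, geometries from B3LYP-D3(BJ)/def2-SVP throughout. This step's barrier reads 25.8 kcal/mol at M06-2X/def2-TZVP and 25.2 kcal/mol at ωB97M-V/def2-TZVP, a move by -0.6 kcal/mol. That move has a median of -0.1 kcal/mol in its class (82 steps computed alike) and runs from -0.9 kcal/mol to +0.4 kcal/mol in eight of ten: this step lies inside that span. The class's median move, -0.1 kcal/mol, is small: what counts on a next step of this class computed alike is the allowance: the barrier at M06-2X/def2-TZVP with the median added came within 0.8 kcal/mol of the barrier at ωB97M-V/def2-TZVP in eight of ten or more of these steps. This step's own sum, 25.7 kcal/mol, misses its barrier at ωB97M-V/def2-TZVP by 0.5 kcal/mol: within the allowance; taken as it is, the barrier at M06-2X/def2-TZVP misses that at ωB97M-V/def2-TZVP by 0.6 kcal/mol; this step is itself among the 82 steps counted.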